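In `CC(C)O[C:9]1=[CH:6][C@H:1]([SiH3:7])[CH:4]=[CH:2]1` a five-membered carbon ring carries two groups. C9 bears an isopropoxy group through its oxygen atom, and C1 bears a silyl group, Si7, beside one hydrogen. With labels on the reacting atoms, the reactant is `CC(C)O[C:9]1=[CH:6][C@H:1]([SiH3:7])[CH:4]=[CH:2]1`. C1 is the one ring carbon with four single bonds; every other ring carbon has a double bond, the pairs being C9 with C6 and C4 with C2, so the ring is a cyclopentadiene. C6 and C4 are bonded to C1, and each of them bears one hydrogen, as does C2. C9 is bonded to C6 and C2. Which ring carbons lie within reach of the silicon atom? The two neighbours of C1 are C6 and C4. The step in question is `CC(C)O[C:9]1=[CH:6][C@H:1]([SiH3:7])[CH:4]=[CH:2]1>>CC(C)O[C:9]1=[CH:2][C@@H:4]([SiH3:7])[CH:1]=[CH:6]1`. Si7 leaves C1 and ends on C4: the Si7-C1 bond breaks and the Si7-C4 bond forms, a shift of the silyl group to the adjacent ring carbon. In the product C4 holds silicon, one hydrogen and two ring carbons through four single bonds, so the double bonds of the ring must change places in the same step. C4-C2 drops to a single bond, and C1-C6 rises to a double bond. C9-C6 drops to a single bond, and C2-C9 rises to a double bond. C9 keeps its isopropoxy group and one double bond, now to C2. The product is `CC(C)O[C:9]1=[CH:2][C@@H:4]([SiH3:7])[CH:1]=[CH:6]1`. Its plain structure differs from that of the reactant in the stereo mark at the silyl-bearing carbon alone, so the product is the mirror image of the reactant: C4 takes the part of C1, C2 that of C6, C1 that of C4 and C6 that of C2.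

Each number in a solvent rests on single points at the gas-phase geometries, in electronic energy at B3LYP-D3(BJ)/def2-SVP, and is set against the gas phase; the barrier is counted from the minimum at the reactant end of the path; up to 0.5 kcal/mol counts as about the same. The calculation gives this silyl shift a barrier of 14.0 kcal/mol in the gas phase. The conductor-like model lowers the barrier by 0.1 kcal/mol in acetonitrile and leaves it unchanged to the tenth of a kcal/mol in toluene: both count as about the same as in the gas phase. SMD lowers the barrier by 0.1 kcal/mol in acetonitrile and leaves it unchanged to the tenth of a kcal/mol in toluene: both count as about the same as in the gas phase. For each solvent the two continuum models, the conductor-like one and SMD, give barriers within 0.5 kcal/mol of each other. Charges are IAO charges. The labelled atoms are the ring carbons C1, C2, C4, C6 and C9 and the silicon atom Si7: Si7-C1 breaks, Si7-C4 forms, and the ring bonds C1-C6, C2-C9, C4-C2 and C9-C6 change their bond order. The labelled atoms bear about as much charge, whatever its sign, at the transition state as at the reactant end of the path. Take 100 steps computed alike whose labelled atoms bear about as much charge, signs aside, at the transition state: acetonitrile in the conductor-like model lowers the barrier in 51 of them, leaves it about the same in 33 and raises it in 16; this step is among the 33 with about the same barrier; in SMD acetonitrile leaves this step's barrier about the same.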